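Which bonds change when the dihydroarene `O=C([C:7]1=[CH:13][CH:4]=[CH:5][CH2:1][CH2:11]1)C(F)(F)F` meets ethene `C=C`, and how high is the barrier of this step? A trifluoroacetyl group sits on C7, next to the reacting atom C11, and the other reacting ring atom, C1, has the alkene carbon C5 as its neighbour, as the reaction shows: `O=C(C(F)(F)F)[C:7]1=[CH:13][CH:4]=[CH:5][CH2:1][CH2:11]1.[CH2:9]=[CH2:6]>>O=C(C(F)(F)F)[c:7]1[cH:13][cH:4][cH:5][cH:1][cH:11]1.[CH3:9][CH3:6]`. As drawn, from left to right, this step is a transfer of two hydrogens from a dihydroarene to an alkene, drawn as one step.

The six-membered ring of the dihydroarene runs through C7, C13, C4, C5, C1 and C11. It holds two double bonds, C7-C13 and C4-C5, joined through the single bond C13-C4. C7 carries the trifluoroacetyl group through its carbonyl carbon, and C13, C4 and C5 each bear one hydrogen. C1 and C11 are the two saturated ring carbons, bonded to each other, and each is a methylene group. H1 is one of the two hydrogens on C1, and H11 is one of the two on C11, so the hydrogens that react stand on neighbouring atoms. Ethene carries only hydrogens: C9 and C6 are two methylene ends joined by a double bond.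

Two bonds break, H1-C1 and C11-H11. Two bonds form, H1-C9 and H11-C6, so each hydrogen arrives on its own carbon of ethene, and C9-C6 drops to a single bond. In the ring, C1-C11, C1-C5, C11-C7 and C13-C4 gain double-bond character, and C7-C13 and C4-C5, double as drawn, become bonds of a benzene ring. That benzene ring is what is new in `O=C([c:7]1[cH:13][cH:4][cH:5][cH:1][cH:11]1)C(F)(F)F`: it keeps the trifluoroacetyl group on C7, and C1 and C11 now bear one hydrogen each. The other product is ethane, `[CH3:9][CH3:6]`, in which C9 and C6 each bear three hydrogens.

Counted from the separated molecules; in this class two molecules meet at the saddle point; all at B3LYP-D3(BJ)/def2-SVP, geometries and harmonic frequencies too, as ideal gases at 298.15 K and 1 atm each. The Gibbs free energy of activation is the electronic barrier plus the changes in zero-point energy and thermal enthalpy, plus the entropy term, which is minus the temperature times the change in entropy. In electronic energy 22.1 kcal/mol, in free energy 30.7 kcal/mol: this reaction's correction comes to +8.6 kcal/mol. Two molecules become one unit at the saddle point, so free motion turns into vibration: the entropy term alone comes to +12.0 kcal/mol. 33 reactions counted for the class: a median correction of +8.8 kcal/mol, four in five between +8.5 kcal/mol and +9.8 kcal/mol; here it lies inside that range. Among these reactions a correction of +8.8 kcal/mol brought the electronic barrier to the one in free energy, within a margin of 1.0 kcal/mol, in at least four cases in five. This reaction's own sum, 30.9 kcal/mol, misses the computed 30.7 kcal/mol by 0.2 kcal/mol: inside the margin. On the same geometries the more reliable ωB97M-V/def2-TZVP gives this step an electronic barrier of 33.3 kcal/mol.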